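Which bonds change in the step `[CH3:7][OH:1].COC[C:4](c1ccccn1)=[O:5]>>[CH2:7]=[O:1].COC[C@H:4](c1ccccn1)[OH:5]`, between which atoms, and what is its barrier?

Two bonds form, H7-C4 and H1-O5, and two break, H7-C7 and O1-H1. The step drawn here, read from left to right, is an uncatalysed transfer of two hydrogens from an alcohol to a carbonyl group.

The alcohol is methanol, `[CH3:7][OH:1]`, whose carbon C7 carries H7 and whose oxygen O1 carries H1. The ketone `COC[C:4](=[O:5])c1ccccn1` holds its carbonyl group between C4 and O5. Beyond O5, C4 carries a methoxymethyl group and a pyridine ring, bound through the ring carbon next to the ring nitrogen. H7 passes from C7 to C4, and H1 passes from O1 to O5. C7-O1 rises to a double bond. The one-carbon product is formaldehyde, `[CH2:7]=[O:1]`. C4-O5 drops to a single bond. In the product alcohol, `COC[C@@H:4]([OH:5])c1ccccn1`, C4 is a stereocentre bearing the former H7 and the hydroxyl oxygen O5, and it is drawn with one defined configuration.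

A solvent model enters by single points alone, on the geometries optimised in the gas phase; barriers are heights above the separated molecules; every barrier here is an electronic energy at B3LYP-D3(BJ)/def2-SVP. For this step a barrier of 23.2 kcal/mol in the gas phase stands beside one of 25.2 kcal/mol in a conductor-like polarizable continuum model of toluene: a change of +2.0 kcal/mol. In the class as counted, 249 steps, the shift of the barrier has +1.4 kcal/mol as its median and +1.0 kcal/mol to +1.7 kcal/mol as the span of eight in ten; this step is one of the counted; it lies above that span. Should a further step of the class come up, the class's rule gives that step's barrier in the conductor-like model of toluene as the one in the gas phase plus 1.4 kcal/mol, the margin being 0.4 kcal/mol, the farthest that the span runs from its median; that margin is on the change of medium alone. Worked through for this step, 23.2 kcal/mol plus 1.4 kcal/mol equals 24.6 kcal/mol; computed in the conductor-like model of toluene, the barrier is 25.2 kcal/mol; the gap, 0.6 kcal/mol, lies outside the margin; with nothing added the gap would be 2.0 kcal/mol. This step's gas-phase barrier is better taken from ωB97M-V/def2-TZVP, which on the same geometries gives 32.1 kcal/mol.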